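What happens in the step `FC(F)(F)c1cccc([CH2:1][OH:6])c1.C/[CH:8]=[N:3]/C>>FC(F)(F)c1cccc([CH:1]=[O:6])c1.C[CH2:8][NH:3]C`, and how high is its barrier?

The left side shows two molecules. The alcohol has a carbon, C1, that bears the hydroxyl oxygen O6, an aryl ring and two hydrogens, of which H1 is one. The ring carries a trifluoromethyl group meta to C1. O6 bears H6. The imine has a double bond between C8 and N3; C8 bears a methyl group and one hydrogen, and N3 bears a methyl group. Every species is drawn neutral.

Now the right side. C1 keeps the ring and one hydrogen and is double-bonded to O6: the alcohol has become an aldehyde. C8 and N3 are joined by a single bond, with the former H1 on C8 and the former H6 on N3: the imine has become a secondary amine, with an ethyl group and a methyl group on N3.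

Reading the two sides against each other gives the bond changes. H1 passes from carbon to carbon, so H1-C1 breaks and H1-C8 forms. H6 passes from oxygen to nitrogen, so O6-H6 breaks and H6-N3 forms. C1-O6 rises to a double bond, and C8-N3 drops to a single bond. Two bonds thus form and two break, and the alcohol is oxidised while the imine is reduced. The trifluoromethyl group, the aryl ring and the methyl groups carry no changing bond. All of this belongs to one step, so the remaining question is the height of its barrier.

No structure was relaxed in a solvent: each number there rests on single points at the gas-phase geometries and is set against the gas phase; energies are electronic, at B3LYP-D3(BJ)/def2-SVP, the barrier counted from the complex of the two partners; 0.5 kcal/mol or less counts as about the same. The calculation gives a barrier of 32.3 kcal/mol in the gas phase for this pair of hydrogen transfers. With the conductor-like model, acetonitrile lowers the barrier by 1.7 kcal/mol; toluene lowers it by 0.9 kcal/mol. With SMD, acetonitrile lowers the barrier by 2.1 kcal/mol; toluene lowers it by 1.0 kcal/mol. For each solvent the two continuum models, the conductor-like one and SMD, give barriers within 0.5 kcal/mol of each other. By charge is meant the IAO charge. As drawn, the named atoms are C1 and O6 of the alcohol, C8 and N3 of the imine, and the hydrogens H6 and H1; at them H1-C1 and O6-H6 break, H1-C8 and H6-N3 form, C1-O6 rises to a double bond and C8-N3 drops to a single bond. The named atoms bear about as much charge, whatever its sign, at the transition state as at the reactant end of the path. In every 100 steps computed alike whose named atoms bear about as much charge, signs aside, at the transition state, acetonitrile in the conductor-like model lowers the barrier in 47, raises it in 18 and leaves it about the same in 35: this step belongs to the 47 with the lower barrier; in SMD acetonitrile lowers this step's barrier.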